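Read the groups around the reacting atoms off the drawing: `COC[C:1]#[N+:2][CH-:7][C:5](C)=[O:3]>>COC[c:1]1[n:2][cH:7][c:5](C)[o:3]1`. As drawn, from left to right, this step is a ring closure of a C-acyl nitrile ylide to an oxazole. In the reactant, C1 carries a methoxymethyl group and is triply bonded to N2, which has the formal positive charge. N2 is joined to C7, a carbon with one hydrogen and the formal negative charge. C7 is joined to C5, the carbonyl carbon, which carries a methyl group and is double-bonded to O3. The product has a five-membered ring and no formal charges. The new bond is C1-O3, and it closes the ring. C5-O3 drops to a single bond, and C7-C5 rises to a double bond. C1-N2, triple in the reactant, is a double bond in the product, where C1 stands between N2 and O3. Barriers are told in electronic energy, at B3LYP-D3(BJ)/def2-SVP; each barrier stands above the reactant at its lowest located minimum; every structure stays as optimised in the gas phase; a solvent model changes the energy alone. This step's barrier stands at 3.0 kcal/mol in the gas phase and at 3.5 kcal/mol in a conductor-like polarizable continuum model of toluene, a shift of +0.5 kcal/mol with the change of medium. In the class as counted, 38 steps, a median shift of +0.6 kcal/mol is found, and a span of +0.3 kcal/mol to +0.9 kcal/mol for eight of ten; this step is one of the counted; it lies within that span. For a further step that belongs to this class, its barrier in the gas phase plus 0.6 kcal/mol stands for the one in the conductor-like model of toluene, in most cases within 0.3 kcal/mol (so far does the span reach from its median); the margin takes up the spread of the shift: how near a continuum model comes to a real solvent is another matter. Taking this step as the case, 3.0 kcal/mol plus 0.6 kcal/mol is 3.6 kcal/mol; in the conductor-like model of toluene the calculation finds 3.5 kcal/mol, a distance of 0.1 kcal/mol, inside the margin; the barrier in the gas phase, left as it is, lies 0.5 kcal/mol from the value computed in the conductor-like model of toluene.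

How often such an estimate holds was counted on some computed cases of the class; for further cases it may hold less often.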